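Start with what sits on the reacting carbons in `C/[CH:9]=[CH:2]\[C:5](N)=[C:3](O)O`. C9 carries a methyl group and a hydrogen and is double-bonded to C2, which bears only a hydrogen. C2 is joined to C5, the carbon with the amino group, and C5 is double-bonded to C3, which holds two hydroxyl groups. These four carbons make a chain of two double bonds with a single bond between them, and the geometry drawn at the C9 end puts the methyl group on the same side as C5.

The product is `C[CH:9]1[C:3](O)(O)[C:5](N)=[CH:2]1`. To get there, C3-C9 forms, and this is the only new bond. C3-C5 drops to a single bond, C5-C2 rises to a double bond, and C2-C9 drops to a single bond. C3 keeps both hydroxyl groups and ends with four single bonds; the amino group ends up on the remaining double bond. At the saddle point the reacting atoms C9, C2, C5 and C3 form a ring of four atoms.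

The saddle point and the minima on either side of it were located at B3LYP-D3(BJ)/def2-SVP in the gas phase. The two other levels are single points on those same structures. A chemist who reads a barrier in a paper reads it at some level, and two questions are open here. How much does the barrier for this ring closure move when the level is changed? And what does the reaction energy do at each of the three levels?

A word on bookkeeping comes before any value: energies are given in electronic energy at B3LYP-D3(BJ)/def2-SVP in the gas phase, unless something else is named, and a barrier is counted from the minimum at the reactant end of the path.

The shifts come before the barriers. For this saddle point, going from B3LYP-D3(BJ)/def2-SVP to M06-2X/def2-TZVP//B3LYP-D3(BJ)/def2-SVP, in electronic energy in the gas phase, raises the barrier, counted from the minimum at the reactant end of the path, by 1.8 kcal/mol. Turning to the other single-point level, going from B3LYP-D3(BJ)/def2-SVP to ωB97M-V/def2-TZVP//B3LYP-D3(BJ)/def2-SVP, in electronic energy in the gas phase, moves the barrier, counted from the minimum at the reactant end of the path, by 0.5 kcal/mol, which counts as about the same.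

Now the heights themselves, in the same order of levels: with the saddle point and the minima on both sides kept as optimised at B3LYP-D3(BJ)/def2-SVP, the barrier in electronic energy above the minimum at the reactant end of the path in the gas phase comes to 48.2 kcal/mol at B3LYP-D3(BJ)/def2-SVP, 50.0 kcal/mol at M06-2X/def2-TZVP and 48.8 kcal/mol at ωB97M-V/def2-TZVP.

That leaves the energy difference between open chain and closed ring. At the geometry's own level the calculation gives an 11.6 kcal/mol reaction energy in electronic energy between the minima at the two ends of the path at B3LYP-D3(BJ)/def2-SVP in the gas phase. The next level gives an 8.2 kcal/mol reaction energy in electronic energy between the minima at the two ends of the path at M06-2X/def2-TZVP//B3LYP-D3(BJ)/def2-SVP in the gas phase. The third gives a 6.5 kcal/mol reaction energy in electronic energy between the minima at the two ends of the path at ωB97M-V/def2-TZVP//B3LYP-D3(BJ)/def2-SVP in the gas phase.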